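`c1ccc([N+:2](=[CH2:9])[O-:6])cc1.CS[C:1]#[CH:5]>>CS[C:1]1=[CH:5][O:6][N:2](c2ccccc2)[CH2:9]1`

`c1ccc([N+:2](=[CH2:9])[O-:6])cc1.OC[C:1]#[CH:5]>>OC[C:1]1=[CH:5][O:6][N:2](c2ccccc2)[CH2:9]1`

One class holds both reactions shown: taken from left to right as drawn, either one is a 1,3-dipolar cycloaddition of a nitrone to an alkyne.

Both reactions start from the same nitrone on the left-hand side. In it, N2 carries a phenyl ring and the positive charge, O6 carries the negative charge, and C9 is a methylene end joined to N2 by a double bond. Beside it stands a terminal alkyne, with C1 and C5 joined by a triple bond and a hydrogen on C5. The right-hand side holds one molecule, a five-membered ring of C1, C5, O6, N2 and C9, with no formal charges. C9-C1 and O6-C5 are new bonds. C9-N2 drops to a single bond, and C1-C5 drops to a double bond. No bond between these atoms is lost outright.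

The changed group stands directly on C1, an atom whose bonds change. In the methylthio member, C1 carries a sulfur with a methyl on it; in the hydroxymethyl member, C1 carries a methylene that bears a hydroxyl. On the left-hand side, the group sits on an alkyne carbon. On the right-hand side, it sits on a ring carbon that holds the C1-C5 double bond and the new bond to C9.

Neither the kind of energy nor the medium changes: each number is an electronic reaction energy in the gas phase; reactants and products keep the structures optimised at B3LYP-D3(BJ)/def2-SVP, at whichever level their energy is computed; lower means further towards the negative; at 1.0 kcal/mol or less apart, two reaction energies are too close to call; for both members the reaction energy is taken between the separate, relaxed molecules of the two sides, right-hand side less left-hand side.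

At M06-2X/def2-TZVP the methylthio member shows a reaction energy of -51.2 kcal/mol, the hydroxymethyl member one of -52.9 kcal/mol: the hydroxymethyl member is lower in reaction energy by 1.7 kcal/mol.

The methylthio member's reaction energy at ωB97M-V/def2-TZVP amounts to -53.2 kcal/mol, the hydroxymethyl member's to -54.5 kcal/mol; the difference comes to 1.3 kcal/mol, and the lower value belongs to the hydroxymethyl member.

The difference, the hydroxymethyl member's reaction energy less the methylthio member's, is what a formal exchange would cost or give: the hydroxymethyl member's reaction forwards together with the methylthio member's backwards.

Putting ωB97M-V/def2-TZVP in place of M06-2X/def2-TZVP shifts the methylthio member's reaction energy by -2.0 kcal/mol and the hydroxymethyl member's by -1.6 kcal/mol; with its sign, the difference is -1.7 kcal/mol before and -1.3 kcal/mol after the change, 0.4 kcal/mol apart.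

In this class, where 474 pairs of 451 reactions are counted, one reaction energy shifts by 2.8 kcal/mol and a pair's difference by 0.3 kcal/mol (median sizes); in eight pairs out of ten the difference changes by 0.6 kcal/mol at most; ranking is possible at M06-2X/def2-TZVP for 319 pairs: at ωB97M-V/def2-TZVP the ranking comes out the same in 298, opposite in none, too close to call in 21; the pairs counted for the class include this pair.

For a pair of the class that was not counted, the difference at M06-2X/def2-TZVP is kept as the estimate at ωB97M-V/def2-TZVP, with 0.6 kcal/mol either way covering eight cases out of ten; in 298 of the 319 ranked pairs the lower member stays the same; one reaction energy alone shifts by 2.8 kcal/mol in the median, at least double the 0.3 kcal/mol of a difference; the 0.6 kcal/mol reflects how the differences scatter, not how accurate either level is.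

Carried over unchanged, this pair's difference would be off by 0.4 kcal/mol, within the 0.6 kcal/mol allowed; at M06-2X/def2-TZVP as at ωB97M-V/def2-TZVP, the lower reaction energy belongs to the hydroxymethyl member.

How often such an estimate holds was counted on some computed cases of the class; for further cases it may hold less often.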